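`N[C:2]1([C:3](O)=[O:1])C[CH:5]1[CH3:6]`

Which bonds have to be made and broken among O1, H6, C6, C5 and C2 in `N[C:2]1([C:3](O)=[O:1])C[CH:5]1[CH3:6]>>N[C:2](C[CH:5]=[CH2:6])=[C:3](O)[OH:1]`?

Sorted by what happens to the bonds, this step stands with steps that start from one molecule, from two public data sets, recomputed alike, in which likewise a hydrogen-oxygen bond forms, a carbon-carbon bond breaks, a carbon-hydrogen bond breaks, two carbon-carbon single bonds become double bonds and a carbon-oxygen double bond becomes a single bond. Membership goes by the changing bonds and by which of them share an atom, not by what else the molecule bears; the largest member has 10 non-hydrogen atoms.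

What is the reactant? It holds a three-membered carbon ring of C2, C5 and one unlabelled methylene carbon. C2 bears an amino group and a carboxylic acid group. The acid carbon is C3, with O1 as its doubly bound oxygen and a hydroxyl group as its second oxygen. C5 bears one hydrogen and the methyl group C6, and H6 is one of the three hydrogens of that methyl group.

Which bonds change? H6 passes from C6 to O1: C6-H6 breaks and O1-H6 forms. The three-membered ring opens at C2-C5, which breaks. C5-C6 rises to a double bond, C3-C2 rises to a double bond, and C3-O1 drops to a single bond. At the transition state, O1, C3, C2, C5, C6 and H6 form a ring of six atoms.

What is new in the product? It is an open chain. C3 now bears two hydroxyl groups, C2 bears the amino group and a methylene link to C5, and C5 and C6 make up the alkene at the chain's end.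

Electronic energies in the gas phase, barriers from the minimum at the reactant end of the path; both levels on geometries from B3LYP-D3(BJ)/def2-SVP. At B3LYP-D3(BJ)/def2-SVP this step's barrier is 68.3 kcal/mol, at ωB97M-V/def2-TZVP 73.1 kcal/mol: a move by +4.8 kcal/mol. In its class, 32 steps computed alike, the same change comes to +6.4 kcal/mol in the median and to between +4.3 kcal/mol and +8.1 kcal/mol in eight of ten: this step lies inside that span. Take the barrier at B3LYP-D3(BJ)/def2-SVP of a next step computed alike and add the median of its class; the barrier at ωB97M-V/def2-TZVP should lie within 2.1 kcal/mol of that: in the class itself that held for eight of ten or more of the steps. Left as it stands, this step's 68.3 kcal/mol at B3LYP-D3(BJ)/def2-SVP lies 4.8 kcal/mol from its barrier at ωB97M-V/def2-TZVP; adding the median gives 74.7 kcal/mol and leaves 1.6 kcal/mol: within the allowance. The 32 steps counted include this step.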